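Start with what the drawings show. The diene is furan, `o1[cH:7][cH:2][cH:4][cH:6]1`, a five-membered ring in which C7 and C6 both sit next to the ring oxygen, with C2 and C4 between them. The partner is the nitroalkene `C/[CH:8]=[CH:5]/[N+](=O)[O-]`: C8 carries a methyl group, C5 carries the nitro group, and the two groups stand trans across the double bond. For a cycloaddition the bonds C7-C8 and C6-C5 form. On the furan side C7-C2 and C4-C6 each drop to a single bond and C2-C4 rises to a double bond. On the alkene side C8-C5 drops to a single bond. The reacting atoms make a ring of six at the transition state, and the product is an oxygen-bridged bicycle.

The fork lies in the stereochemistry alone. Both paths make the same two bonds. One goes by the name endo and gives `C[C@H]1[C@H]([N+](=O)[O-])[C@@H]2C=C[C@H]1O2`; its rival goes by the name exo and gives `C[C@H]1[C@H]([N+](=O)[O-])[C@H]2C=C[C@@H]1O2`.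

What would one say from the structures alone? The forecaster reasoned that any stabilisation of the endo arrangement by the nitro group would be weak. It thought that repulsion between the nitro group and the furan oxygen and ring hydrogens in that arrangement would count against it, but it was mistaken about the oxygen, which lies near the nitro group in the exo arrangement, not the endo. The forecaster judged that the exo path would win by a narrow margin.

A word on conventions comes next: unless something else is named, an energy here is an electronic energy at ωB97M-V/def2-TZVP on geometries from B3LYP-D3(BJ)/def2-SVP in the gas phase, and a barrier is counted from the separated molecules. On the choice of path, the blind forecast that the exo path would have the lower barrier does not hold: the barrier in electronic energy above the separated molecules at ωB97M-V/def2-TZVP//B3LYP-D3(BJ)/def2-SVP in the gas phase on the endo path, 18.2 kcal/mol, is lower than that on the exo path, 19.9 kcal/mol. As for the size of the margin, the blind forecast of 1.2 kcal/mol for the gap by which the exo path would lie below the other, both barriers taken in electronic energy above the separated molecules at ωB97M-V/def2-TZVP//B3LYP-D3(BJ)/def2-SVP in the gas phase, came out 2.9 kcal/mol too large.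

Now each path in turn, bond by bond. The endo saddle point shows lengths of 1.93 Å for C7-C8 and 2.34 Å for C6-C5 at the endo transition state. Its exo counterpart shows lengths of 1.97 Å for C7-C8 and 2.26 Å for C6-C5 at the exo transition state. To speak of how far a bond has come a definition is needed: the bond orders are of Wiberg's kind, in the IAO basis, at B3LYP-D3(BJ)/def2-SVP. By that yardstick, at the endo transition state, C6-C5 is less advanced than C7-C8, and at the exo transition state, C6-C5 is less advanced than C7-C8. Across the pair, the two paths are about the same in the share of its change in bond order that C7-C8 has made and the share of its change in bond order that C6-C5 has made, all at the transition state, and the transition state is central in both paths.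

The barriers from the common zero can now be set side by side: the barrier in electronic energy above the separated molecules at ωB97M-V/def2-TZVP//B3LYP-D3(BJ)/def2-SVP in the gas phase of the exo path lies 1.7 kcal/mol above that of the endo path. In the calculation, the endo path is favoured over the exo path, of the paths computed. The geometry's own method has its say as well: the barrier in electronic energy above the separated molecules at B3LYP-D3(BJ)/def2-SVP in the gas phase on the exo path, 16.7 kcal/mol, is higher than that on the endo path, 14.5 kcal/mol. On the product side, the reaction energy in electronic energy between the separate, relaxed molecules of the two sides at ωB97M-V/def2-TZVP//B3LYP-D3(BJ)/def2-SVP in the gas phase on the endo path, -14.2 kcal/mol, and that on the exo path, -13.3 kcal/mol, are about the same.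

That leaves the geometry of the two saddle points. For the bond to the methyl-bearing carbon, C7-C8 at the exo transition state, 1.97 Å, is longer than that bond at the endo transition state, 1.93 Å. For the bond to the nitro-bearing carbon, C6-C5 at the exo transition state, 2.26 Å, is shorter than that bond at the endo transition state, 2.34 Å. Which C6-C5 distance goes with which barrier?

In this pair the lower barrier in electronic energy above the separated molecules at ωB97M-V/def2-TZVP//B3LYP-D3(BJ)/def2-SVP in the gas phase goes with the longer C6-C5 distance at the transition state.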